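Faced with `FC(F)(F)c1cc(C(F)(F)F)c[n:5]c1.C[C:8](=[O:6])[O:4][OH:3]>>FC(F)(F)c1cc(C(F)(F)F)c[n+:5]([O-:3])c1.C[C:8]([OH:6])=[O:4]`, the forecaster reasoned that the nitrogen lone pair would attack the terminal peroxide oxygen O3. The step drawn here, read from left to right, is an oxidation of a pyridine at nitrogen to its N-oxide by a peracid. Partner A is `FC(F)(F)c1c[n:5]cc(C(F)(F)F)c1`, which bears N5, and partner B is `C[C:8](=[O:6])[O:4][OH:3]`, which bears O3, O4, O6, H3 and C8.

Partner A is a six-membered ring with one nitrogen, N5, and each trifluoromethyl group stands on a ring carbon separated from N5 by one further ring carbon. Partner B is a peracid chain: O3 carries H3, O4 joins O3 to C8, and C8 bears the carbonyl oxygen O6 and a methyl group. Comparing the two sides of the drawing, N5-O3 forms and O3-O4 breaks. O3-H3 breaks and H3-O6 forms, so H3 passes from one oxygen of partner B to another. C8-O6 drops to a single bond, and O4-C8 rises to a double bond.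

The forecaster reasoned that the two trifluoromethyl groups would pull electron density out of the ring and lower the energy of the lone pair. It reasoned that N5 would then be a markedly poorer nucleophile than the nitrogen of an unsubstituted pyridine. The barrier should then stand above that of a plain pyridine oxidation. The forecaster argued that a poor donor would demand more bond breaking before the new nitrogen-oxygen bond paid back. A weak nucleophile should also shift the transition state toward products. The forecaster pictured O3-O4 as appreciably stretched at that point. It pictured N5-O3 as clearly bonding. The forecaster concluded that these two features would balance in a central transition state.

Now for the calculation. What follows is electronic energy at ωB97M-V/def2-TZVP on geometries from B3LYP-D3(BJ)/def2-SVP in the gas phase, with each barrier counted from the separated molecules, wherever nothing else is named. The path runs in one stage. How high is that single climb? The calculation gives a 27.8 kcal/mol barrier in electronic energy above the separated molecules at ωB97M-V/def2-TZVP//B3LYP-D3(BJ)/def2-SVP in the gas phase. The blind forecast of 28.0 kcal/mol for the barrier in electronic energy above the separated molecules at ωB97M-V/def2-TZVP//B3LYP-D3(BJ)/def2-SVP in the gas phase came out 0.2 kcal/mol too high, which counts as a hit. The balance of the whole step comes to a -18.6 kcal/mol reaction energy in electronic energy between the separate, relaxed molecules of the two sides at ωB97M-V/def2-TZVP//B3LYP-D3(BJ)/def2-SVP in the gas phase.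

Next comes the geometry of the saddle point, beginning with the peroxide link. Partner B starts out with an O3-O4 distance of 1.43 Å at the reactant end of the path, and the optimised saddle point has an O3-O4 distance of 1.92 Å at the transition state. The forecast of 1.85 Å for O3-O4 came out 0.07 Å too short, which counts as a hit. The new bond to the ring nitrogen comes next, with an N5-O3 distance of 1.76 Å and an N5-O3 distance of 1.28 Å at the product end of the path. The blind forecast of 1.95 Å for N5-O3 at the transition state came out 0.19 Å too long. The hydrogen in transit starts from an O3-H3 distance of 1.00 Å at the reactant end of the path. At the saddle point, O3-H3 at the transition state, 1.03 Å, is shorter than H3-O6, 1.51 Å.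

Lengths alone leave open how far each bond has come, and bond orders speak to that. Bond orders are Wiberg bond orders in the IAO basis and charges are IAO charges, at B3LYP-D3(BJ)/def2-SVP. The two heavy-atom bonds of the transfer show N5-O3 with a bond order of 0.53 at the transition state and O3-O4 with a bond order of 0.42. The two bonds to the hydrogen show O3-H3 with a bond order of 0.65 and H3-O6 with a bond order of 0.21. Around the carbonyl carbon, the computed structure has O4-C8 with a bond order of 1.40 and C8-O6 with a bond order of 1.50.

Charge moves between the partners as well: partner A has given up 0.44 e of charge at the transition state, and partner B has taken up 0.44 e of charge at the transition state. On partner A, the atom under attack runs from -0.23 e on N5 at the reactant end of the path to 0.00 e on N5 at the transition state. On partner B, the oxygen that stays with the carbon runs from -0.18 e on O4 at the reactant end of the path to -0.40 e on O4 at the transition state.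

What remains is the standing of each bond on its own way from one end of the path to the other. O3-O4 stands at 57% of its change in bond order, and N5-O3 stands at 40% of its change in bond order. H3-O6 stands at 29% of its change in bond order, and O3-H3 stands at 12% of its change in bond order. Along the path O3-O4 changes before O3-H3. The step as a whole has a synchronicity of 0.73 at the transition state. On average the four forming and breaking bonds stand at 35% of their change in bond order at the transition state. The blind forecast that the transition state would be central does not hold: the transition state is early.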